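On seeing the two structures, the forecaster thought of lost delocalisation and of small rings that would have to be built. The reactant `C[C:9]1=[C:6](O)N[C:1](=O)[NH:5]C1` is a six-membered ring in which the carbonyl carbon C1 is bonded to two nitrogen atoms, one of them N5, and in which C6 and C9 share a double bond; C6 bears the hydroxyl group and C9 the methyl group. The product `C[C@@:9]1([C@@:6]2(O)N[C:1]2=O)C[NH:5]1` holds two three-membered rings joined by the C6-C9 bond. Between these two pictures C1-C6 forms, N5-C9 forms and N5-C1 breaks, while C6-C9 drops to a single bond. The reacting atoms C1, C6, C9 and N5 make up a ring of four atoms at the saddle point.

The forecaster reasoned that the urea unit and the enol double bond stabilise the reactant by conjugation, and that the product would have given this up in exchange for small rings. It reasoned that such a product should stand well above the reactant, so the barrier should be very high. The forecaster inferred that the transition state would then look like the product, with the new bonds substantially made and the old amide bond well stretched. It expected a C1-C6 distance still clearly beyond a full carbon-carbon single bond. It expected an N5-C1 distance beyond a normal amide length. The forecaster pictured N5 as caught between C1 and C9, and it judged that this awkward arrangement would add to the cost.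

The geometry comes before the energies. At the saddle point the calculation gives C1-C6 at 1.57 Å and N5-C9 at 1.98 Å and N5-C1 at 1.93 Å at the transition state. For what follows, the bond orders are of Wiberg's kind, in the IAO basis and the charges are IAO charges, at B3LYP-D3(BJ)/def2-SVP on the data set's geometries. The calculation gives a bond order of 0.68 for C1-C6 at the transition state, a bond order of 0.47 for N5-C9 and a bond order of 0.44 for N5-C1. The former double bond is described by a bond order of 1.08 for C6-C9. On how far each bond has come: C1-C6 has made 78% of its change in bond order, and N5-C9 has made 48% of its change in bond order. For the breaking bond, N5-C1 has made 63% of its change in bond order. Of the two forming bonds, at the transition state, N5-C9 is less advanced than C1-C6. Over the whole set, on average the three forming and breaking bonds stand at 63% of their change in bond order at the transition state, and the calculation assigns a synchronicity of 0.88 at the transition state.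

The question of height needs a convention: barriers are counted from the reactant as the data set optimised it on its own; unless something else is named they are given in electronic energy, in the gas phase, at B3LYP-D3/TZVP. The energies are the RGD1 data set's own, at B3LYP-D3/TZVP; the set assigned the saddle point to this reaction with a trained classifier and reports no path followed from it at a DFT level; bond orders and charges are ours, at B3LYP-D3(BJ)/def2-SVP on the data set's geometries. For the forward step the calculation gives a barrier of 115.0 kcal/mol in electronic energy at B3LYP-D3/TZVP in the gas phase (above the reactant as the data set optimised it on its own). The two sides are set apart by a reaction energy of 68.5 kcal/mol in electronic energy at B3LYP-D3/TZVP in the gas phase (between the molecules of the two sides, each as the data set optimised it on its own). For the back reaction the calculation gives a reverse barrier of 46.5 kcal/mol in electronic energy at B3LYP-D3/TZVP in the gas phase (above the product as the data set optimised it on its own).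

The verdicts can now be taken item by item. On the height, the blind forecast of 75.0 kcal/mol for the barrier in electronic energy at B3LYP-D3/TZVP in the gas phase (above the reactant as the data set optimised it on its own) came out 40.0 kcal/mol too low. On the forming carbon-carbon bond, the blind forecast of 1.95 Å for C1-C6 at the transition state came out 0.38 Å too long. On the breaking amide bond, the forecast of 2.05 Å for N5-C1 came out 0.12 Å too long, which counts as a hit. On the position of the saddle point, the blind forecast that the transition state would be late holds: this is a late transition state.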